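`CC(C)/[CH:2]=[S+:7]/[O-:1].Fc1c(F)c(F)c([C:8]#[CH:9])c(F)c1F>>CC(C)[C@H:2]1[S:7][O:1][CH:9]=[C:8]1c1c(F)c(F)c(F)c(F)c1F`

`CC(C)/[CH:2]=[S+:7]/[O-:1].CC(C)(C)[C:8]#[CH:9]>>CC(C)[C@H:2]1[S:7][O:1][CH:9]=[C:8]1C(C)(C)C`

The two reactions shown share their class: either one, taken from left to right as drawn, is a 1,3-dipolar cycloaddition of a sulfine (a thiocarbonyl oxide) to an alkyne.

The pentafluorophenyl member and the tert-butyl member have the same sulfine on the left-hand side: C2 carries an isopropyl group and a hydrogen and is doubly bonded to S7, and S7 carries O1, with a formal positive charge on S7 and a formal negative charge on O1. The second molecule on that side is, in each member, a terminal alkyne with the triple bond C8-C9 and a hydrogen on C9. The right-hand side of each member is one molecule, a ring of five atoms that runs C2, S7, O1, C9, C8 and back to C2. In both members, C2-C8 and O1-C9 form, and these two bonds are absent from the left-hand side. No bond between the labelled atoms is lost outright. C2-S7 drops to a single bond, C8-C9 drops to a double bond, and the formal charges on S7 and O1 are gone.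

The one group that is changed stands on C8, an atom whose bonds change, on both sides. In the pentafluorophenyl member it is a benzene ring carrying five fluorine atoms, joined to C8 through a ring carbon. In the tert-butyl member it is a carbon carrying three methyl groups, joined to C8 directly. On the left-hand side C8 is an alkyne carbon bound to the group and C9. On the right-hand side C8 is a ring carbon bound to the group, C9 and C2, which places the group on one end of the new bond C2-C8. C9, an end of the new bond O1-C9, is the neighbour of C8.

Two reaction energies within 1.0 kcal/mol of each other are too close to call; otherwise the more negative one is named as the lower; one definition serves both members: right-hand side less left-hand side, taken between the separate, relaxed molecules of the two sides; neither the kind of energy nor the medium changes: each number is an electronic reaction energy in the gas phase; structures are not part of the comparison: reactants and products are those optimised at B3LYP-D3(BJ)/def2-SVP for both levels.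

The pentafluorophenyl member has a reaction energy of -58.2 kcal/mol at B3LYP/def2-SVP, the tert-butyl member one of -51.5 kcal/mol; the difference comes to 6.7 kcal/mol, and the lower value belongs to the pentafluorophenyl member.

The reaction energies at B3LYP-D3(BJ)/def2-SVP are -68.7 kcal/mol (the pentafluorophenyl member) and -62.8 kcal/mol (the tert-butyl member): the pentafluorophenyl member is lower in reaction energy by 5.9 kcal/mol.

Run the tert-butyl member's reaction forwards and the pentafluorophenyl member's backwards, on paper: the energy of that exchange is the tert-butyl member's reaction energy less the pentafluorophenyl member's.

From B3LYP/def2-SVP to B3LYP-D3(BJ)/def2-SVP, -10.5 kcal/mol is the shift of the pentafluorophenyl member's reaction energy and -11.3 kcal/mol that of the tert-butyl member's; the difference reads +6.7 kcal/mol at B3LYP/def2-SVP and +5.9 kcal/mol at B3LYP-D3(BJ)/def2-SVP and so changes by 0.8 kcal/mol.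

For this class the count runs over 566 pairs, which draw on 461 reactions: a pair's difference changes by a median of 0.7 kcal/mol, against 8.4 kcal/mol for a reaction energy alone, both as sizes; in eight pairs out of ten the change is 1.3 kcal/mol or less; a lower member is named at B3LYP/def2-SVP in 429 pairs; at B3LYP-D3(BJ)/def2-SVP that member stays lower in 390, gives way in 1, and the call is too close in 38; this pair is part of that count.

For a pair of the class that was not counted, the difference at B3LYP/def2-SVP serves as the estimate at B3LYP-D3(BJ)/def2-SVP, to within 1.3 kcal/mol eight times out of ten; in 390 of the 429 ranked pairs the lower member stays the same; one reaction energy alone shifts by 8.4 kcal/mol in the median, at least double the 0.7 kcal/mol of a difference; agreement between the two settings is counted; the accuracy of either level is a separate matter.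

The rule, applied to this pair, misses by 0.8 kcal/mol, within the 1.3 kcal/mol allowed; and the pentafluorophenyl member keeps the lower reaction energy from B3LYP/def2-SVP to B3LYP-D3(BJ)/def2-SVP.

How often such an estimate holds was counted on some computed cases of the class; for further cases it may hold less often.

A basis as small as def2-SVP describes oxidised sulfur poorly. On the same geometries the more reliable ωB97M-V/def2-TZVP gives reaction energies of -54.8 kcal/mol for the pentafluorophenyl member and -49.6 kcal/mol for the tert-butyl member.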